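`F[B-:3](F)([CH2:2][CH:8]=[CH2:6])[N+:5](Cc1ccco1)=[CH2:9]`

Start with the ring of six atoms where the work is done: going round, C9, N5, B3, C2, C8 and C6, with the gap between C6 and C9 closing it. Outside that ring sit two fluorines on B3 and, on N5, a methylene group carrying a furan ring. The reaction as drawn is `F[B-:3](F)([CH2:2][CH:8]=[CH2:6])[N+:5](Cc1ccco1)=[CH2:9]>>F[B:3](F)[N:5](Cc1ccco1)[CH2:9][CH2:6][CH:8]=[CH2:2]`.

The step drawn here, read from left to right, is a transfer of the allyl group from boron to the imine carbon within the adduct of an allylborane with an imine, over a ring of six, giving an aminoborane.

Read the left side as you would read any drawing on the bench. B3 carries a formal negative charge and N5 a formal positive charge, and a single bond joins the two. N5 is double-bonded to C9, a bare methylene end. B3 also holds C2, the allyl carbon attached to boron. C2 is bonded to C8, and C8 is double-bonded to C6, the other end of the allyl group. C6 and C9 share no bond on this side.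

Now the right side. Both formal charges are gone, and a chain runs from N5 through C9, C6 and C8 to C2, which sits at the end of a new double bond. So C6-C9 forms and C2-B3 breaks. C8-C2 rises to a double bond, C6-C8 drops to a single bond, and N5-C9 drops to a single bond as well. The allyl group has been turned round: it was held on boron through C2, and it is held on carbon through C6.

Two notes on reading the numbers. Unless the sentence names something else, read every energy as electronic energy at B3LYP-D3(BJ)/def2-SVP in the gas phase and every barrier as measured from the minimum at the reactant end of the path. The bond orders are of Wiberg's kind, in the IAO basis.

The path has a single stage. Watch the gap between C6 and C9, and the C2-B3 bond. Once 3% of the stretch of the path in which the bonds change lies behind, the electronic energy at B3LYP-D3(BJ)/def2-SVP in the gas phase has come to 1.2 kcal/mol above the minimum at the reactant end of the path; C6-C9 measures 2.67 Å (bond order 0.10), C2-B3 measures 1.66 Å (0.80).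

Where does the top of the climb lie? The transition state lies at 38% of the stretch of the path in which the bonds change.

How high is that top? The climb comes out as a barrier of 5.0 kcal/mol above the minimum at the reactant end of the path, in electronic energy at B3LYP-D3(BJ)/def2-SVP in the gas phase. Beside it stands a barrier of 8.6 kcal/mol above the minimum at the reactant end of the path, in electronic energy at ωB97M-V/def2-TZVP//B3LYP-D3(BJ)/def2-SVP in the gas phase.

How much of the change in C6-C9 and C2-B3 is done at the top? The two forming and breaking bonds have made 34% of their change in bond order at the transition state, on average: by that measure (under 40% early, over 60% late) it is early; where it lies on the way, in per cent of the stretch, is another measure.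

Turn again to the atoms C6 and C9, and to C2-B3. Once 96% of the stretch of the path in which the bonds change lies behind, the electronic energy at B3LYP-D3(BJ)/def2-SVP in the gas phase has come to 18.6 kcal/mol below the minimum at the reactant end of the path; C6-C9 measures 1.56 Å (bond order 0.96), C2-B3 measures 2.51 Å (0.08).

From the point at 96% of that stretch the energy has 5.8 kcal/mol yet to fall to the minimum at the product end of the path. The calculation gives a reaction energy that comes to -24.4 kcal/mol between the minima at the two ends of the path, in electronic energy at B3LYP-D3(BJ)/def2-SVP in the gas phase.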